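`C[N:1]([SiH3:8])[C:6](c1cccc(C(F)(F)F)c1)=[O:4]`

A methyl group, a silyl group and a carbonyl carbon sit on the nitrogen N1 of the left-hand molecule in the reaction `C[N:1]([SiH3:8])[C:6](c1cccc(C(F)(F)F)c1)=[O:4]>>C/[N:1]=[C:6](\c1cccc(C(F)(F)F)c1)[O:4][SiH3:8]`.

As drawn, from left to right, this step is a 1,3-shift of a silyl group from nitrogen to oxygen.

What is the molecule on the left? It is an amide. Its carbonyl carbon C6 carries the doubly bonded oxygen O4, the nitrogen N1 and an aryl ring. N1 bears no hydrogen, and its three neighbours are the methyl carbon, C6 and the silicon Si8. Si8 carries three hydrogens, and O4 has C6 as its one neighbour.

What does the aryl ring carry? The ring has six carbons and bears one trifluoromethyl group. That group stands meta to the ring carbon bonded to C6.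

What is the molecule on the right? It is a silyl imidate. Here C6 carries N1 by a double bond, O4 by a single bond, and the aryl ring. O4 has two neighbours, C6 and Si8. N1 has two neighbours as well, the methyl carbon and C6.

Which bonds are new, and which are gone? Si8-O4 is the new bond on the product side, and Si8-N1 is gone: Si8 passes from N1 to O4. N1-C6 rises to a double bond. C6-O4 drops to a single bond.

How is the new double bond drawn? Across N1-C6, the methyl group stands on the side of the aryl ring, and O4 stands on the other side. Neither molecule carries a formal charge as drawn.

The two levels differ in how the energy is computed, not in the structures: the geometries are those of B3LYP-D3(BJ)/def2-SVP; each reaction energy is taken between the reactant and the product, each at its lowest located minimum; the energies are electronic, in the gas phase. From M06-2X/def2-TZVP to ωB97M-V/def2-TZVP this step's reaction energy goes from 2.0 kcal/mol to 3.1 kcal/mol, a shift of +1.1 kcal/mol. Over 198 counted steps of this class, the median shift is +0.9 kcal/mol, with eight of ten between +0.5 kcal/mol and +1.4 kcal/mol; this step is among those counted and lies inside that span. As to a further step of the class, the reaction energy at ωB97M-V/def2-TZVP is estimated as the one at M06-2X/def2-TZVP plus 0.9 kcal/mol, allowing 0.5 kcal/mol (how far that span reaches from its median); such a margin covers the move from one level to the other and says nothing of the error left at the second. This step by the rule: 2.0 kcal/mol plus 0.9 kcal/mol comes to 2.9 kcal/mol, where ωB97M-V/def2-TZVP gives 3.1 kcal/mol; the two values lie 0.2 kcal/mol apart, inside the margin.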